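Look first at what sits on the reacting atoms in the drawing: `C[CH2:1][OH:3].C[C:8](C)=[N:6]c1ccccc1F>>C[CH:1]=[O:3].C[CH:8](C)[NH:6]c1ccccc1F`. The step drawn here, read from left to right, is an uncatalysed transfer of two hydrogens from an alcohol to an imine.

On the left, the alcohol is ethanol, `C[CH2:1][OH:3]`. Its C1 carries a methyl group, O3 and two hydrogens, one of them named H1, and O3 carries H3. The imine, `C[C:8](C)=[N:6]c1ccccc1F`, has two methyl groups on C8 and a double bond from C8 to N6. N6 carries a benzene ring, and on that ring a fluorine stands on the carbon next to the one bonded to N6. On this side N6 has no hydrogen, and C8 has none either.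

On the right, C1 and O3 belong to acetaldehyde, `C[CH:1]=[O:3]`, where C1 bears a methyl group and one hydrogen. The other product, `C[CH:8](C)[NH:6]c1ccccc1F`, is an amine. Its N6 bears the former H3 and the fluorinated ring, and its C8 bears the former H1 and the two methyl groups. H1-C8 and H3-N6 are new bonds on the product side. H1-C1 and O3-H3 are gone. C1-O3 rises to a double bond. C8-N6 drops to a single bond.

The comparison is of electronic energies in the gas phase; by reaction energy is meant the difference between the separate, relaxed molecules of the two sides; one set of geometries, optimised at B3LYP-D3(BJ)/def2-SVP, serves both levels. For this step the calculation gives a reaction energy of -5.1 kcal/mol at M06-2X/def2-TZVP and of -6.1 kcal/mol at ωB97M-V/def2-TZVP: the reaction energy shifts by -1.0 kcal/mol. Among the 188 steps counted for this class, the median shift is -1.2 kcal/mol, with eight of ten between -1.6 kcal/mol and -0.9 kcal/mol; this step, not one of those counted, lies inside that span. For a further step in this class, the reaction energy at ωB97M-V/def2-TZVP is estimated as the one at M06-2X/def2-TZVP less 1.2 kcal/mol, with a margin of 0.4 kcal/mol, as far as that span reaches from the median; what the margin covers is the shift's spread among the counted steps, not the error of either level. For this step the rule yields -5.1 kcal/mol less 1.2 kcal/mol, that is -6.3 kcal/mol; the calculation at ωB97M-V/def2-TZVP has -6.1 kcal/mol, a gap of 0.2 kcal/mol, inside the margin; if the 1.2 kcal/mol is left out, the gap comes to 1.0 kcal/mol.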